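`C=C[C:2]#[N+:7][O-:8].C[C@H](Br)[CH:3]=[O:1]`

Five atoms, one ring: C2, N7, O8, C3 and O1 are the reacting atoms at the transition state. I write the step out: `C=C[C:2]#[N+:7][O-:8].C[C@H](Br)[CH:3]=[O:1]>>C=C[C:2]1=[N:7][O:8][C@H:3]([C@H](C)Br)[O:1]1`. On the left, C2 and N7 share a triple bond, N7 carries the positive charge and O8 the negative one. C3 and O1 form the carbonyl group of the aldehyde partner, and C3 also holds the carbon that bears the bromine. On the right I read two new bonds: C2-O1 forms and O8-C3 forms. O1-C3 drops to a single bond. C2-N7 stands double in the product.

The step drawn here, read from left to right, is a 1,3-dipolar cycloaddition of a nitrile oxide to a carbonyl group.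

Now my questions. How high is the barrier? Which kind of energy do I quote it in? From which starting point do I count it? I fix my convention: unless something else is named, an energy here is an electronic energy at ωB97M-V/def2-TZVP on geometries from B3LYP-D3(BJ)/def2-SVP in the gas phase, and a barrier is counted from the separated molecules.

The calculation places the saddle point at a barrier in electronic energy above the separated molecules at ωB97M-V/def2-TZVP//B3LYP-D3(BJ)/def2-SVP in the gas phase that comes to 8.4 kcal/mol. That is my bottom rung, and I climb from it one kind of energy at a time. The next rung is a barrier in electronic energy with zero-point energy above the separated molecules at ωB97M-V/def2-TZVP//B3LYP-D3(BJ)/def2-SVP in the gas phase that comes to 9.6 kcal/mol. Then I write down a barrier in enthalpy above the separated molecules at ωB97M-V/def2-TZVP//B3LYP-D3(BJ)/def2-SVP in the gas phase that comes to 8.9 kcal/mol.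

Now a definition: the free energy of activation is the free-energy difference between the saddle point and the starting state, the quantity that enters a rate expression. For this step I get a barrier in free energy (harmonic, 1 atm) above the separated molecules at ωB97M-V/def2-TZVP//B3LYP-D3(BJ)/def2-SVP in the gas phase that comes to 22.4 kcal/mol. I switch the treatment of the low modes and note a barrier in free energy (low modes after Grimme, 1 atm) above the separated molecules at ωB97M-V/def2-TZVP//B3LYP-D3(BJ)/def2-SVP in the gas phase that comes to 23.0 kcal/mol. I go back, change the standard state and note a barrier in free energy (harmonic, 1 M) above the separated molecules at ωB97M-V/def2-TZVP//B3LYP-D3(BJ)/def2-SVP in the gas phase that comes to 20.5 kcal/mol. Both changes at once leave me with a barrier in free energy (low modes after Grimme, 1 M) above the separated molecules at ωB97M-V/def2-TZVP//B3LYP-D3(BJ)/def2-SVP in the gas phase that comes to 21.1 kcal/mol.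

One question remains open: the starting point. The two partners also form a complex, the minimum at the reactant end of the path, so I move my zero there. The same saddle point now stands at a barrier in electronic energy above the complex of the two partners at ωB97M-V/def2-TZVP//B3LYP-D3(BJ)/def2-SVP in the gas phase that comes to 16.1 kcal/mol. I keep this zero and turn to free energy. Here I find a barrier in free energy (harmonic, 1 atm) above the complex of the two partners at ωB97M-V/def2-TZVP//B3LYP-D3(BJ)/def2-SVP in the gas phase that comes to 19.2 kcal/mol.

Last, I look at where the step leads, to the closed ring of the product. The path has a reaction energy in electronic energy between the minima at the two ends of the path at ωB97M-V/def2-TZVP//B3LYP-D3(BJ)/def2-SVP in the gas phase that comes to -35.5 kcal/mol. It also has a reaction energy in electronic energy between the minima at the two ends of the path at B3LYP-D3(BJ)/def2-SVP in the gas phase that comes to -25.8 kcal/mol.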